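Which molecules stand on each side of this step, and which bonds change between them? Take the groups at the reacting atoms in the reaction as drawn, `CS[C:8](=[S:3])[O:7][C@H:2](C)[CH2:4]C(C)C>>CS[C:8]([SH:3])=[O:7].CC(C)/[CH:4]=[CH:2]\C`: C2 carries a methyl group, one hydrogen and O7, and it is bonded to C4, which carries an isopropyl group, H4 and one further hydrogen; O7 links C2 to C8, and C8 also carries a methylthio group and S3. As drawn, from left to right, this step is a Chugaev elimination. The left side is one molecule, the xanthate ester `CS[C:8](=[S:3])[O:7][C@H:2](C)[CH2:4]C(C)C`, with C2 as its stereocentre. The right side has two molecules: `CS[C:8]([SH:3])=[O:7]` is a dithiocarbonate, built on the old xanthate carbon C8, and `CC(C)/[CH:4]=[CH:2]\C` is a branched alkene, with the methyl group on C2 and the isopropyl group on C4 drawn cis. H4 passes from C4 to S3: the H4-C4 bond breaks and the H4-S3 bond forms. The C2-O7 bond breaks as well. On the alkene side, C4-C2 rises to a double bond. On the other side, O7-C8 rises to a double bond and C8-S3 drops to a single bond. Electronic energies in the gas phase are used throughout; each reaction energy is taken between the separate, relaxed molecules of the two sides; the two levels differ in how the energy is computed, not in the structures: the geometries are those of B3LYP-D3(BJ)/def2-SVP. From B3LYP-D3(BJ)/def2-SVP to B3LYP-D3(BJ)/def2-TZVP this step's reaction energy goes from 17.4 kcal/mol to 11.7 kcal/mol, a shift of -5.7 kcal/mol. Within the class, over 148 counted steps, the median shift is -5.9 kcal/mol and eight of ten fall between -7.3 kcal/mol and -5.0 kcal/mol; this step is among those counted and lies inside that span. On a further step of the class, its reaction energy at B3LYP-D3(BJ)/def2-SVP less 5.9 kcal/mol stands for the one at B3LYP-D3(BJ)/def2-TZVP, give or take 1.4 kcal/mol, that span's farthest reach from its median; the margin tells how well the one level can stand in for the other in this class, not how accurate either is. Applied to this step, the rule turns 17.4 kcal/mol into 11.5 kcal/mol (less 5.9 kcal/mol), against 11.7 kcal/mol at B3LYP-D3(BJ)/def2-TZVP, a gap of 0.2 kcal/mol, inside the margin.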